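`[BH3-:1][NH3+:9].CCC[N:4]=[CH2:6]>>[BH2:1][NH2:9].CCC[NH:4][CH3:6]`

`[BH3-:1][NH3+:9].N#CC[N:4]=[CH2:6]>>[BH2:1][NH2:9].N#CC[NH:4][CH3:6]`

The two reactions drawn here belong to one class: read from left to right, each is a transfer of two hydrogens from an amine borane to an imine.

In the propyl member and the cyanomethyl member alike, the amine borane is the same molecule, `[BH3-:1][NH3+:9]`, with boron B1 bonded to nitrogen N9; B1 bears H1 and N9 bears H9. Its partner in each reaction is an imine with a methylene carbon, C6, double-bonded to N4. The bond changes are also shared: H9-N4 and H1-C6 form, H9-N9 and B1-H1 break, and C6-N4 drops to a single bond. The one group that is changed is the substituent on N4: a propyl group in the propyl member, a cyanomethyl group in the cyanomethyl member. This group stands directly on N4, an atom that takes up a new bond to hydrogen. Both reactions give the same boron-nitrogen molecule, `[BH2:1][NH2:9]`, in which B1 and N9 each carry two hydrogens. The organic product is a secondary amine with a methyl group and the varied group on N4: `CCCNC` in the propyl member and `CNCC#N` in the cyanomethyl member.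

The numbers compared are electronic energies in the gas phase; at 1.0 kcal/mol or less a gap counts as too close to call; either member's barrier starts from the separated molecules; the geometries come from B3LYP-D3(BJ)/def2-SVP for both levels. The propyl member comes to a barrier of 10.2 kcal/mol at M06-2X/def2-TZVP, the cyanomethyl member to one of 5.3 kcal/mol: the two lie 4.9 kcal/mol apart, and the cyanomethyl member has the lower barrier. For the propyl member the barrier at ωB97M-V/def2-TZVP is 12.0 kcal/mol, for the cyanomethyl member it is 7.7 kcal/mol, a gap of 4.3 kcal/mol with the cyanomethyl member as the lower. The change from M06-2X/def2-TZVP to ωB97M-V/def2-TZVP moves the propyl member's barrier by +1.8 kcal/mol and the cyanomethyl member's by +2.4 kcal/mol; the gap between the two, counted as the cyanomethyl member's barrier less the propyl member's, changes from -4.9 kcal/mol to -4.3 kcal/mol, by 0.6 kcal/mol. Among 148 counted pairs that 122 reactions of the class form, by size, the median move is 1.8 kcal/mol for a barrier and 0.3 kcal/mol for a gap, and eight gaps of ten move by 0.6 kcal/mol or less; among the 90 pairs with a called gap at M06-2X/def2-TZVP the order is the same at ωB97M-V/def2-TZVP for 80, the other way round for none and too close to call for 10; this pair is one of those counted. Turning to a further pair of the class, the gap at ωB97M-V/def2-TZVP is estimated as the gap at M06-2X/def2-TZVP, plus or minus 0.6 kcal/mol in eight cases of ten; against a gap's 0.3 kcal/mol, a barrier's own median move is 1.8 kcal/mol: twice as much or more; how true either level is lies outside these numbers. This pair's own move of the gap, 0.6 kcal/mol, lies within the 0.6 kcal/mol of eight in ten; and the order stands: the lower barrier is the cyanomethyl member's at M06-2X/def2-TZVP and at ωB97M-V/def2-TZVP.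

How often such an estimate holds was counted on some computed cases of the class; for further cases it may hold less often.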